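`CC1(c2ccco2)C[C:6](=[O+:8][O-:7])C1`

Student: How does the outer oxygen reach the carbon in this step, and what does the climb cost?

Tutor: At the top of that climb, how close has O7 come to C6, and how much of the new bond exists there? Let us begin with the drawing and work towards that point: `CC1(c2ccco2)C[C:6](=[O+:8][O-:7])C1>>CC1(c2ccco2)C[C:6]2(C1)[O:8][O:7]2`. The step drawn here, read from left to right, is a closure of a carbonyl oxide to a dioxirane.

Read the left side atom by atom. The left-hand structure holds a four-membered carbon ring. One ring carbon bears a methyl group and a furan ring. Across the ring from it stands C6, with a methylene group on either side. C6 carries a double bond to O8, and O8 is joined to O7. O8 bears a formal positive charge and O7 a formal negative charge. The right-hand structure has a new three-membered ring of one carbon and two oxygens, and both formal charges are gone.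

One new bond forms, C6-O7. C6-O8 drops to a single bond. Neither the furan ring nor the methyl group is attached to a reacting atom.

Now the questions. How long is C6-O7 at the transition state? What has become of C6-O8 there? And what happens to the negative charge on O7 as it nears C6?

The optimised saddle point has C6-O7 measuring 2.02 Å at the transition state, and the closed ring has C6-O7 measuring 1.38 Å at the product end of the path. To follow the bonds we need a scale: bond orders are Wiberg bond orders in the IAO basis and charges are IAO charges, at B3LYP-D3(BJ)/def2-SVP. C6-O7 has made 6% of its change in bond order at the transition state. The same structure has C6-O7 with a bond order of 0.34 and C6-O8 with a bond order of 1.40. The transition state is early.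

Next, the charges. The calculation has -0.46 e on O7 at the reactant end of the path and -0.44 e on O7 at the transition state. Beside these stand 0.31 e on C6 at the reactant end of the path and 0.43 e on C6 at the transition state. Does anything lie between the two ends of the step? The path has a single stage.

How high is the step, and where does it end? Heights need a convention: what follows is free energy (harmonic, 1 atm) at ωB97M-V/def2-TZVP on geometries from B3LYP-D3(BJ)/def2-SVP in the gas phase, with each barrier counted from the reactant at its lowest located minimum, wherever nothing else is named. The climb comes out as a 17.6 kcal/mol barrier at ωB97M-V/def2-TZVP//B3LYP-D3(BJ)/def2-SVP in the gas phase, in free energy (harmonic, 1 atm), above the reactant at its lowest located minimum. The step then ends with a reaction energy of -24.5 kcal/mol at ωB97M-V/def2-TZVP//B3LYP-D3(BJ)/def2-SVP in the gas phase, in free energy (harmonic, 1 atm), between the reactant and the product, each at its lowest located minimum.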